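`CO[C:7]([CH:6]=[CH2:8])=[CH2:9].O=C[CH:3]=[CH2:5]`

Six carbon atoms make up the ring in which the bonds change at the saddle point: C8, C6, C7 and C9 of the diene `CO[C:7]([CH:6]=[CH2:8])=[CH2:9]`, and C3 and C5 of its partner `O=C[CH:3]=[CH2:5]`. The diene is s-cis there, and the approach is endo.

What must happen to the bonds? C8-C5 forms and C9-C3 forms, and these two new bonds join the ends of the diene to the two alkene carbons of the aldehyde. C8-C6 drops to a single bond, C7-C9 drops to a single bond, and C5-C3 drops to a single bond. C6-C7 rises to a double bond. C7 keeps its methoxy group and C3 keeps its formyl group. The result is `CO[C:7]1=[CH:6][CH2:8][CH2:5][C@H:3](C=O)[CH2:9]1`.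

On which structures do the energies stand? The saddle point and the minima on both sides of it were optimised at B3LYP-D3(BJ)/def2-SVP in the gas phase. Every other level named below is a single point on those same structures. One convention has to be fixed before any number enters: unless something else is named, an energy here is an electronic energy at B3LYP-D3(BJ)/def2-SVP in the gas phase, and a barrier is counted from the separated molecules.

How does the barrier of this step differ from level to level? The levels are taken by their names, beginning with the one that keeps the basis set of the geometry.

What does that change do? In electronic energy in the gas phase, the change from B3LYP-D3(BJ)/def2-SVP to B3LYP/def2-SVP//B3LYP-D3(BJ)/def2-SVP raises the barrier, counted from the separated molecules, by 9.3 kcal/mol.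

What does the other small basis set do, with the rest of the name kept? In electronic energy in the gas phase, the change from B3LYP-D3(BJ)/def2-SVP to B3LYP-D3(BJ)/6-31G(d)//B3LYP-D3(BJ)/def2-SVP moves the barrier, counted from the separated molecules, by 0.6 kcal/mol, which counts as about the same.

Two levels with the triple-zeta basis set remain. For this saddle point, in electronic energy in the gas phase, the change from B3LYP-D3(BJ)/def2-SVP to PBE0-D3(BJ)/def2-TZVP//B3LYP-D3(BJ)/def2-SVP moves the barrier, counted from the separated molecules, by 0.9 kcal/mol, which counts as about the same.

And the remaining level? In electronic energy in the gas phase, the change from B3LYP-D3(BJ)/def2-SVP to ωB97X-D/def2-TZVP//B3LYP-D3(BJ)/def2-SVP raises the barrier, counted from the separated molecules, by 7.9 kcal/mol.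

How high, then, is the barrier itself at each of these levels? In the calculation, the barrier in electronic energy above the separated molecules in the gas phase, always with the saddle point and the minima on both sides as optimised at B3LYP-D3(BJ)/def2-SVP, comes to 11.1 kcal/mol at B3LYP-D3(BJ)/def2-SVP, 20.4 kcal/mol at B3LYP/def2-SVP, 10.6 kcal/mol at B3LYP-D3(BJ)/6-31G(d), 12.0 kcal/mol at PBE0-D3(BJ)/def2-TZVP and 19.0 kcal/mol at ωB97X-D/def2-TZVP.

What of the energy of the whole step, from the two molecules to the ring product? The geometry's own level yields a reaction energy in electronic energy between the separate, relaxed molecules of the two sides at B3LYP-D3(BJ)/def2-SVP in the gas phase that comes to -45.1 kcal/mol. Next in the same order stands a reaction energy in electronic energy between the separate, relaxed molecules of the two sides at B3LYP/def2-SVP//B3LYP-D3(BJ)/def2-SVP in the gas phase that comes to -37.8 kcal/mol. The single points on the optimised structures then give a reaction energy in electronic energy between the separate, relaxed molecules of the two sides at B3LYP-D3(BJ)/6-31G(d)//B3LYP-D3(BJ)/def2-SVP in the gas phase that comes to -44.8 kcal/mol. With the first of the two triple-zeta levels the step has a reaction energy in electronic energy between the separate, relaxed molecules of the two sides at PBE0-D3(BJ)/def2-TZVP//B3LYP-D3(BJ)/def2-SVP in the gas phase that comes to -48.9 kcal/mol. The series closes with a reaction energy in electronic energy between the separate, relaxed molecules of the two sides at ωB97X-D/def2-TZVP//B3LYP-D3(BJ)/def2-SVP in the gas phase that comes to -45.1 kcal/mol.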